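Start with what sits on the reacting atoms in `COC(=O)[c:2]1[n:6][n:11][cH:4][n:3][n:8]1.C[C:9]#[CH:7]>>COC(=O)[C@@:2]12[N:6]=[N:11][C@@H:4]([N:3]=[N:8]1)[C:9](C)=[CH:7]2`. C2 carries the ester group, and C4 carries a single hydrogen. C2 has N6 and N8 as ring neighbours, while C4 has N3 and N11. On the alkyne, C9 bears the methyl group and C7 bears a hydrogen. The ring is six-membered, with four nitrogen atoms and two carbon atoms.

As drawn, from left to right, this step is a Diels-Alder reaction of an azine with an alkyne.

Which bonds must change? C2-C7 forms and C4-C9 forms, so two new bonds close a bridged product. N8-N3 and N6-N11 each rise to a double bond, and C2-N8, C2-N6, N3-C4 and N11-C4 each drop to a single bond. C7-C9 is drawn as a double bond in the product.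

Now, what would you predict from the drawing alone? The forecaster reasoned that the ester group would lower the empty orbitals of the ring. It expected a stronger interaction with the filled orbital of the alkyne. The methyl group on C9 should help slightly by raising that filled orbital. The linear alkyne carbons would have to bend on the way to the transition state, and that bending should cost energy. The forecaster judged that the barrier should be that of an activated ring meeting an unactivated alkyne. For the overall energy, the forecaster thought the lost stabilization of the ring would be a weak cost. Two strong carbon-carbon sigma bonds should be made at the expense of two pi bonds. The bridged alkene in the product should give some of that gain back. The forecaster concluded that the step should still be clearly exothermic.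

Before any energy appears, fix the convention: energies are given in electronic energy at ωB97M-V/def2-TZVP//B3LYP-D3(BJ)/def2-SVP in the gas phase and a barrier is counted from the separated molecules, unless something else is named.

So how high is the saddle point? The calculation finds a 14.5 kcal/mol barrier at ωB97M-V/def2-TZVP//B3LYP-D3(BJ)/def2-SVP in the gas phase, in electronic energy, above the separated molecules. The blind forecast of 21.0 kcal/mol for the barrier in electronic energy above the separated molecules at ωB97M-V/def2-TZVP//B3LYP-D3(BJ)/def2-SVP in the gas phase lies 6.5 kcal/mol over the calculated value.

Now climb the ladder. Its next rung is a 15.8 kcal/mol barrier at ωB97M-V/def2-TZVP//B3LYP-D3(BJ)/def2-SVP in the gas phase, in electronic energy with zero-point energy, above the separated molecules. Then you reach a 15.0 kcal/mol barrier at ωB97M-V/def2-TZVP//B3LYP-D3(BJ)/def2-SVP in the gas phase, in enthalpy, above the separated molecules.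

The top of the ladder is the activation quantity that enters a rate constant: the difference between the transition state and the starting molecules at a given temperature and pressure.

The first such figure is a 27.9 kcal/mol barrier at ωB97M-V/def2-TZVP//B3LYP-D3(BJ)/def2-SVP in the gas phase, in free energy (harmonic, 1 atm), above the separated molecules. What about the low modes? Their treatment brings a 28.0 kcal/mol barrier at ωB97M-V/def2-TZVP//B3LYP-D3(BJ)/def2-SVP in the gas phase, in free energy (low modes after Grimme, 1 atm), above the separated molecules. And the standard state? The harmonic treatment yields a 26.0 kcal/mol barrier at ωB97M-V/def2-TZVP//B3LYP-D3(BJ)/def2-SVP in the gas phase, in free energy (harmonic, 1 M), above the separated molecules. The low-mode treatment yields a 26.1 kcal/mol barrier at ωB97M-V/def2-TZVP//B3LYP-D3(BJ)/def2-SVP in the gas phase, in free energy (low modes after Grimme, 1 M), above the separated molecules.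

Where does the step lead? It delivers a reaction energy of -43.7 kcal/mol at ωB97M-V/def2-TZVP//B3LYP-D3(BJ)/def2-SVP in the gas phase, in electronic energy, between the separate, relaxed molecules of the two sides. The blind forecast of -22.0 kcal/mol for the reaction energy in electronic energy between the separate, relaxed molecules of the two sides at ωB97M-V/def2-TZVP//B3LYP-D3(BJ)/def2-SVP in the gas phase lies 21.7 kcal/mol over the calculated value. The path has a reaction energy of -38.1 kcal/mol at ωB97M-V/def2-TZVP//B3LYP-D3(BJ)/def2-SVP in the gas phase, in electronic energy, between the minima at the two ends of the path. Beside it stands a reaction energy of -36.5 kcal/mol at B3LYP-D3(BJ)/def2-SVP in the gas phase, in electronic energy, between the minima at the two ends of the path.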